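Question: in the reaction `c1cc(/[C:6](=[CH:2]\COC[CH:5]=[CH2:9])[CH:1]=[CH2:8])ccn1>>c1cc([C:6]2=[CH:1][CH2:8][CH2:9][C@@H:5]3COC[C@@H:2]32)ccn1`, which bonds change, and how high is the barrier of the step?

Two new bonds have to be made, C2-C5 and C8-C9, and no bond breaks outright. C2-C6, C1-C8 and C5-C9 are drawn as double bonds in the reactant, and each drops to a single bond. C6-C1 is drawn as a single bond in the reactant and rises to a double bond. This is the bond change of an intramolecular Diels-Alder reaction.

The diene runs through C8, C1, C6 and C2, with a methylene end at C8 and a substituted end at C2. The other alkene, C5-C9, belongs to an allyl group, and C9 is its methylene end. A tether of three atoms links C2 to C5: a methylene, the ether oxygen and another methylene. As drawn, this tether and the vinyl group on C6 stand trans across the C2-C6 double bond. C6 also carries the pyridine ring, attached through the carbon opposite the nitrogen, and this ring keeps all its bonds as drawn.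

C2 meets C5, and C8 meets C9. Closing C2-C5 makes a five-membered ring of C2, C5, the two tether methylenes and the oxygen. Closing C8-C9 makes a six-membered carbocycle of C6, C1, C8, C9, C5 and C2. The two rings share the C2-C5 bond. In the drawn product, the double bond stands between C6 and C1, the pyridine ring is still on C6, and C2 and C5 are stereocentres, each bearing one hydrogen. Nothing leaves the molecule, and the product is an isomer of the reactant.

Each number in a solvent rests on single points at the gas-phase geometries, in electronic energy at B3LYP-D3(BJ)/def2-SVP, and is set against the gas phase; the barrier is counted from the minimum at the reactant end of the path; up to 0.5 kcal/mol counts as about the same. The calculation gives this closure a barrier of 18.8 kcal/mol in the gas phase. With the conductor-like model, acetonitrile lowers the barrier by 0.4 kcal/mol; toluene lowers it by 0.1 kcal/mol: both count as about the same as in the gas phase. With SMD, acetonitrile lowers the barrier by 0.5 kcal/mol; toluene lowers it by 0.3 kcal/mol: both count as about the same as in the gas phase. For each solvent the two continuum models, the conductor-like one and SMD, give barriers within 0.5 kcal/mol of each other. Charges are IAO charges. The labelled atoms are C8, C1, C6 and C2 of the diene and C5 and C9 of the allyl group; at them C2-C5 and C8-C9 form, C6-C1 rises to a double bond, and C2-C6, C1-C8 and C5-C9 each drop to a single bond. The labelled atoms bear about as much charge, whatever its sign, at the transition state as at the reactant end of the path. Take 100 steps computed alike whose labelled atoms bear about as much charge, signs aside, at the transition state: acetonitrile in the conductor-like model lowers the barrier in 46 of them, leaves it about the same in 36 and raises it in 18; this step is among the 36 with about the same barrier; in SMD acetonitrile leaves this step's barrier about the same.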